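Notes to self on the step `Cl[c:5]1o[cH:4][cH:2][cH:6]1.c1csc([CH:9]=[O:3])c1>>Cl[C@:5]12O[C@H:4]([CH:2]=[CH:6]1)[C@@H:9](c1cccs1)[O:3]2`. Start with what sits where. In `Cl[c:5]1o[cH:4][cH:2][cH:6]1` the chlorine is on C5, next to the ring oxygen; C4, on the other side of that oxygen, carries only a hydrogen. In `c1csc([CH:9]=[O:3])c1` the aldehyde carbon C9 hangs on a thiophene ring and is double-bonded to O3. Two bonds form, C4-C9 and C5-O3. C2-C6 rises to a double bond, while C2-C4, C5-C6 and C9-O3 drop to single bonds. In the product `Cl[C@@:5]12[CH:6]=[CH:2][C@@H:4](O1)[C@@H:9](c1cccs1)[O:3]2` C5 ends up bearing chlorine and two oxygens, and the old furan oxygen bridges C4 and C5. The reacting atoms form a ring of six atoms at the transition state, and the approach is exo.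

What would one expect without numbers? The forecaster reasoned that the carbonyl double bond is strong, and it thought that this should push the climb beyond that of furan additions to plain alkenes. On the energy balance the forecaster argued that the furan would give up its cyclic stabilisation and that the aldehyde would give up its conjugation with the thiophene. It reasoned that two new single bonds in exchange for two double-bond components should pay this back, so the reaction was expected to end slightly on the releasing side.

Convention before any energy: what follows is electronic energy at ωB97M-V/def2-TZVP on geometries from B3LYP-D3(BJ)/def2-SVP in the gas phase wherever nothing else is named, with each barrier counted from the separated molecules. For the saddle point the calculation finds a barrier of 26.5 kcal/mol in electronic energy above the separated molecules at ωB97M-V/def2-TZVP//B3LYP-D3(BJ)/def2-SVP in the gas phase. On the height of the climb, the blind forecast of 29.0 kcal/mol for the barrier in electronic energy above the separated molecules at ωB97M-V/def2-TZVP//B3LYP-D3(BJ)/def2-SVP in the gas phase lies 2.5 kcal/mol over the calculated value. The two sides of the equation are separated by a 2.8 kcal/mol reaction energy in electronic energy between the separate, relaxed molecules of the two sides at ωB97M-V/def2-TZVP//B3LYP-D3(BJ)/def2-SVP in the gas phase. The blind forecast of -4.0 kcal/mol for the reaction energy in electronic energy between the separate, relaxed molecules of the two sides at ωB97M-V/def2-TZVP//B3LYP-D3(BJ)/def2-SVP in the gas phase lies 6.8 kcal/mol under the calculated value.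

Now the starting point of the count. The two partners can meet in a complex, and from that zero the same saddle point has a barrier of 31.0 kcal/mol in electronic energy above the complex of the two partners at ωB97M-V/def2-TZVP//B3LYP-D3(BJ)/def2-SVP in the gas phase. At the geometry's own level, counted from the complex of the two partners the barrier in electronic energy at B3LYP-D3(BJ)/def2-SVP in the gas phase is 6.7 kcal/mol higher than counted from the separated molecules. Keep basis-set superposition in mind: with a double-zeta basis, partners that sit close use each other's basis functions, so the complex and the saddle point both come out a few kcal/mol too low relative to the separated molecules.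

Then the level of theory, geometries unchanged: on the geometries optimised at B3LYP-D3(BJ)/def2-SVP, the saddle point's and those of the minima on both sides, the barrier in electronic energy above the separated molecules in the gas phase comes to 26.0 kcal/mol at B3LYP-D3(BJ)/def2-SVP, 30.1 kcal/mol at B3LYP-D3(BJ)/def2-TZVP, 28.2 kcal/mol at M06-2X/def2-TZVP, 21.7 kcal/mol at PBE0-D3(BJ)/def2-SVP and 26.5 kcal/mol at ωB97M-V/def2-TZVP. As shifts, for my own bookkeeping: set against B3LYP-D3(BJ)/def2-SVP, B3LYP-D3(BJ)/def2-TZVP//B3LYP-D3(BJ)/def2-SVP raises the barrier, counted from the separated molecules, by 4.1 kcal/mol, both in electronic energy in the gas phase. Next, set against B3LYP-D3(BJ)/def2-SVP, M06-2X/def2-TZVP//B3LYP-D3(BJ)/def2-SVP raises the barrier, counted from the separated molecules, by 2.2 kcal/mol, both in electronic energy in the gas phase. Finally, set against B3LYP-D3(BJ)/def2-SVP, PBE0-D3(BJ)/def2-SVP//B3LYP-D3(BJ)/def2-SVP lowers the barrier, counted from the separated molecules, by 4.3 kcal/mol, both in electronic energy in the gas phase.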